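Bonds to track in `C[C@H:9](OC(F)(F)F)[C:4](=O)[CH:1]=[N+:3]=[N-:7]>>C[C@H:9](OC(F)(F)F)[CH:1]=[C:4]=O.[N:3]#[N:7]`: C9-C1, C9-C4 and C1-N3, plus two that change in order, C4-C1 and N3-N7.

As drawn, from left to right, this step is a Wolff rearrangement.

The left side is one molecule, `C[C@H:9](OC(F)(F)F)[C:4](=O)[CH:1]=[N+:3]=[N-:7]`, a diazo ketone: an open chain with no ring in the reacting part. C9 is a stereocentre carrying a hydrogen, a methyl group and the oxygen of a trifluoromethoxy group, and its fourth bond goes to C4. C4 is the carbonyl carbon, double-bonded to its oxygen and singly bonded to both C9 and C1. C1 is the diazo carbon: it carries one hydrogen and is double-bonded to N3. N3 is double-bonded to N7, and the formal charges sit on these two atoms, plus on N3 and minus on N7. Note to self: C1 and C4 are easy to swap, so keep diazo carbon and carbonyl carbon straight.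

Now the changes, all in the same step as drawn. C9-C4 breaks and C9-C1 forms, so C9 changes partner, from the carbonyl carbon to the diazo carbon. C1-N3 breaks, and that takes both nitrogens off the chain. So two bonds break and one forms. C4-C1 rises to a double bond, and N3-N7 rises to a triple bond.

The right side is two molecules. One is `C[C@@H:9]([CH:1]=[C:4]=O)OC(F)(F)F`, a ketene: C1 now bears C9 and its hydrogen and is double-bonded to C4, and C4 bears the oxygen and C1. The other is `N#N`, neutral dinitrogen, with the formal charges gone.

Barriers from the reactant at its lowest located minimum, in electronic energy, in the gas phase, on geometries optimised at B3LYP-D3(BJ)/def2-SVP.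

The barrier of this step: 49.0 kcal/mol at B3LYP/def2-SVP; 48.8 kcal/mol at B3LYP-D3(BJ)/def2-SVP; the move, -0.2 kcal/mol.

Over 97 steps of the class, computed alike, that change has a median of 0.0 kcal/mol; its middle eight tenths run from -0.7 kcal/mol to +0.8 kcal/mol: this step lies inside that span.

A small median move, 0.0 kcal/mol: on a next step of this class computed alike allow for 0.8 kcal/mol around the barrier at B3LYP/def2-SVP with the median added: so near the sum came to the barrier at B3LYP-D3(BJ)/def2-SVP in eight of ten or more of these steps.

Held against this step: the sum, 49.0 kcal/mol, lies 0.2 kcal/mol from the barrier at B3LYP-D3(BJ)/def2-SVP, 48.8 kcal/mol: inside the allowance. On the same geometries the more reliable ωB97M-V/def2-TZVP gives this step a barrier of 40.0 kcal/mol.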